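Take `C/[N:6]=[CH:5]/[O:3][c:7]1ccc(F)cn1` and read it atom by atom. N6 carries the methyl group. C5 bears a hydrogen and sits between N6 and O3. O3 links C5 to C7, a pyridine carbon next to the ring nitrogen, and a fluorine stands on the ring carbon opposite C7. Here is the whole step: `C/[N:6]=[CH:5]/[O:3][c:7]1ccc(F)cn1>>C[N:6]([CH:5]=[O:3])[c:7]1ccc(F)cn1`. The step drawn here, read from left to right, is a Chapman rearrangement.

What has to change? C7 moves from O3 to N6: C7-N6 forms and C7-O3 breaks, while O3-C5 rises to a double bond and C5-N6 drops to a single bond.

What would you expect from the structures alone? The forecaster reasoned that N6 would attack C7 and load negative charge onto the ring. It expected the ring nitrogen to take up that charge. It thought the fluorine would add some inductive pull. The forecaster concluded that this ring should migrate far more readily than a plain benzene ring. The forecaster argued that the bending forced on the reacting atoms should still make the shift costly. And the two sides? The forecaster reasoned that trading a carbon-nitrogen double bond and a carbon-oxygen single bond for a carbon-oxygen double bond and a carbon-nitrogen single bond should pay strongly. It expected the new aryl-nitrogen bond to make up for the lost aryl-oxygen bond. It expected the product to end clearly below the reactant.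

Now you need a convention: barriers are counted from the reactant at its lowest located minimum; unless something else is named they are given in electronic energy, in the gas phase, at ωB97M-V/def2-TZVP//B3LYP-D3(BJ)/def2-SVP. How high is the saddle point? The calculation gives a barrier in electronic energy above the reactant at its lowest located minimum at ωB97M-V/def2-TZVP//B3LYP-D3(BJ)/def2-SVP in the gas phase that comes to 41.0 kcal/mol. The blind forecast of 32.0 kcal/mol for the barrier in electronic energy above the reactant at its lowest located minimum at ωB97M-V/def2-TZVP//B3LYP-D3(BJ)/def2-SVP in the gas phase came out 9.0 kcal/mol too low.

Now change the kind of energy, one move at a time. With zero-point energy you reach a barrier in electronic energy with zero-point energy above the reactant at its lowest located minimum at ωB97M-V/def2-TZVP//B3LYP-D3(BJ)/def2-SVP in the gas phase that comes to 39.4 kcal/mol. For enthalpy you have a barrier in enthalpy above the reactant at its lowest located minimum at ωB97M-V/def2-TZVP//B3LYP-D3(BJ)/def2-SVP in the gas phase that comes to 39.3 kcal/mol.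

The free energy of activation is the gap in Gibbs free energy between the transition state and the reactant, with the thermal and entropy terms included at a given temperature.

The harmonic treatment brings a barrier in free energy (harmonic, 1 atm) above the reactant at its lowest located minimum at ωB97M-V/def2-TZVP//B3LYP-D3(BJ)/def2-SVP in the gas phase that comes to 39.8 kcal/mol. Treat the low modes after Grimme and you find a barrier in free energy (low modes after Grimme, 1 atm) above the reactant at its lowest located minimum at ωB97M-V/def2-TZVP//B3LYP-D3(BJ)/def2-SVP in the gas phase that comes to 39.5 kcal/mol. What about the standard state? The harmonic figure becomes a barrier in free energy (harmonic, 1 M) above the reactant at its lowest located minimum at ωB97M-V/def2-TZVP//B3LYP-D3(BJ)/def2-SVP in the gas phase that comes to 39.8 kcal/mol. The Grimme figure becomes a barrier in free energy (low modes after Grimme, 1 M) above the reactant at its lowest located minimum at ωB97M-V/def2-TZVP//B3LYP-D3(BJ)/def2-SVP in the gas phase that comes to 39.5 kcal/mol.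

Where does the step lead? The path ends with a reaction energy in electronic energy between the minima at the two ends of the path at ωB97M-V/def2-TZVP//B3LYP-D3(BJ)/def2-SVP in the gas phase that comes to -20.7 kcal/mol. The same path also carries a reaction energy in electronic energy between the minima at the two ends of the path at B3LYP-D3(BJ)/def2-SVP in the gas phase that comes to -24.9 kcal/mol. You also get a reaction energy in electronic energy between the separate, relaxed molecules of the two sides at ωB97M-V/def2-TZVP//B3LYP-D3(BJ)/def2-SVP in the gas phase that comes to -21.6 kcal/mol. The blind forecast of -17.0 kcal/mol for the reaction energy in electronic energy between the separate, relaxed molecules of the two sides at ωB97M-V/def2-TZVP//B3LYP-D3(BJ)/def2-SVP in the gas phase came out 4.6 kcal/mol too high.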